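`CO[c:3]1o[n:9][c:5](-[c:2]2[c:4]([F:11])ccc[c:8]2[F:10])[c:6]1[C:1](N1CCN(c2nc3c(cc2[N+](=O)[O-])c(=O)c(C(=O)O)cn3C2CC2)CC1)=[O:7]` At the far end of the drawing, a cyclopropyl group sits on the ring nitrogen of a fused bicyclic core, which also carries a ketone, a carboxylic acid and a nitro group. A piperazine ring links that core to the amide carbon C1, whose oxygen is O7. The amide leads on to an isoxazole with a methoxy group at C3, and the C2-C5 bond, the moving part, joins that ring to a difluorophenyl ring. The step is a turn around the bond linking two aromatic rings, by way of the flat form. Of the four atoms beside the axis, C6 bears an acyl carbon, N9 is bare, C4 bears a fluorine and C8 bears a fluorine. A neural network potential named OrbMol v2 yielded both energies and geometries.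

Working from the drawing alone, the forecaster reasoned that any flat arrangement of the rings pushed each fluorine toward a neighbour on the isoxazole. F11 facing N9 looked mild, as that atom carries no hydrogen and offers mainly lone-pair repulsion, whereas F10 facing C6 and the amide carbon C1 beyond it looked like the real obstacle. The tertiary amide, crowded by the methoxy group at C3, was taken to sit well turned out of the isoxazole plane, with C1 in the plane and O7 and the piperazine nitrogen above and below it, so that the fluorine met mainly C1. The forecaster counted the outward splay of substituents on the isoxazole, the small size of fluorine and some conjugation between the rings as relief, and allowed the bonds to bend apart and the amide to turn further in the transition region. The start was pictured as strongly twisted but short of perpendicular, with some conjugation retained and the carbonyl lying over the phenyl face. The barrier was placed above that of a plain difluorobiaryl and well below that of a locked atropisomer, and the distant nitro-bearing core was set aside as irrelevant to the motion.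

The calculation then supplied the numbers, energies first and geometry after. The measure is gas-phase electronic energy, from the starting form. The path crosses a saddle point 8.1 kcal/mol above the start. The barrier comes from a single initial conformer. For the barrier the forecast came to 11.0 kcal/mol, 2.9 kcal/mol too high. The step ends 1.0 kcal/mol above its start, leaving a barrier of 7.1 kcal/mol for the way back. The potential mimics ωB97M-V in def2-TZVPD. The twist about C2-C5 reads 5° at the top of the barrier, against about 50° in the starting form and about 55° in the final form, and the torsion angle C4-C2-C5-C6 measures -174° at the top of the barrier. On the twist at the start the forecaster said 62°, which is about 12° too wide. At the top of the barrier C4 faces N9 and C8 faces C6. On the edge where C4 faces N9, the closest contact at the top of the barrier is F11···N9 at 2.55 Å, and where C8 passes C6, F10···C1 closes to 2.53 Å at the top of the barrier. C2-C5 is 1.48 Å at the top of the barrier, against 1.47 Å in the starting form and 1.48 Å in the final form. The angle C2-C5-N9 is 120° in the starting form, 118° at the top of the barrier and 120° in the final form. C6-C1 turns as well on the way. One ring is symmetric about the axis in the drawing, so a turn in the opposite sense brings equivalent atoms together; it was not computed.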